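`C[C:5]#[N+:1][CH2-:6].CN(C)C(=O)C[C:8]#[CH:2]`

Two bonds have to be made, C5-C8 and C6-C2, in `C[C:5]#[N+:1][CH2-:6].CN(C)C(=O)C[C:8]#[CH:2]>>CN(C)C(=O)C[C:8]1=[CH:2][CH2:6][N:1]=[C:5]1C`. Nothing is drawn as breaking outright, though C8-C2 and C5-N1 are each drawn triple on the left and double on the right. In the first partner, C6 is a methylene end with a formal negative charge, N1 carries the formal positive charge, and C5 holds a methyl group. In the second partner, C2 is the alkyne end with its one hydrogen, and C8 holds a methylene linked to the dimethylamide group. The product is a ring of five atoms. The step drawn here, read from left to right, is a 1,3-dipolar cycloaddition of a nitrile ylide to an alkyne.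

Anyone planning this reaction will ask for the barrier, but which barrier? How high does the saddle point stand over the two starting molecules, and how far does that figure move as vibrations, heat and concentration enter the account?

What follows is electronic energy at ωB97M-V/def2-TZVP on geometries from B3LYP-D3(BJ)/def2-SVP in the gas phase wherever nothing else is named, with each barrier counted from the separated molecules. The bare climb comes out as a 5.1 kcal/mol barrier above the separated molecules, in electronic energy at ωB97M-V/def2-TZVP//B3LYP-D3(BJ)/def2-SVP in the gas phase. Zero-point motion comes next, and the calculation places the saddle point at a 6.2 kcal/mol barrier above the separated molecules, in electronic energy with zero-point energy at ωB97M-V/def2-TZVP//B3LYP-D3(BJ)/def2-SVP in the gas phase.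

The enthalpy of activation is the heat content of the saddle point minus that of the separated molecules, vibrations and the pressure-volume term included. For this pair of molecules the figure is a 5.8 kcal/mol barrier above the separated molecules, in enthalpy at ωB97M-V/def2-TZVP//B3LYP-D3(BJ)/def2-SVP in the gas phase.

Free energy is the figure I plan a reaction around, and its plain form here is an 18.1 kcal/mol barrier above the separated molecules, in free energy (harmonic, 1 atm) at ωB97M-V/def2-TZVP//B3LYP-D3(BJ)/def2-SVP in the gas phase. Changing the treatment of the low modes brings a 19.0 kcal/mol barrier above the separated molecules, in free energy (low modes after Grimme, 1 atm) at ωB97M-V/def2-TZVP//B3LYP-D3(BJ)/def2-SVP in the gas phase. Moving the standard state then gives a 17.1 kcal/mol barrier above the separated molecules, in free energy (low modes after Grimme, 1 M) at ωB97M-V/def2-TZVP//B3LYP-D3(BJ)/def2-SVP in the gas phase. The harmonic treatment at that standard state gives a 16.2 kcal/mol barrier above the separated molecules, in free energy (harmonic, 1 M) at ωB97M-V/def2-TZVP//B3LYP-D3(BJ)/def2-SVP in the gas phase.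

Every one of these figures belongs to the one saddle point, and what changes is the bookkeeping. Where does the step lead once the ring has closed?

The step has a -92.6 kcal/mol reaction energy between the minima at the two ends of the path, in electronic energy at ωB97M-V/def2-TZVP//B3LYP-D3(BJ)/def2-SVP in the gas phase. It also has a -87.5 kcal/mol reaction energy between the minima at the two ends of the path, in electronic energy at B3LYP-D3(BJ)/def2-SVP in the gas phase.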